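I begin with this drawing, molecule A: `O=C(C[S:4][c:3]1nc[cH:1][n:7]1-[c:2]1[c:5]2ccccc2cc[cH:6]1)Nc1ccccc1Br`. At its far end I find a benzene ring with a bromine on it. The neighbouring carbon carries the amide nitrogen. I step along the amide, through its carbonyl, to a methylene group. Next comes the sulfur S4. It leads me into an imidazole ring. I go round that ring to N7. There a naphthalene unit hangs on through C2. N7-C2 is where the motion lives.

Now the second drawing, molecule B: `c1c[c:13](OCCn2ccnc2)[c:10](-[c:9]2[cH:11]cnc3[nH]c[cH:16][c:14]32)[cH:15]c1`. This time I start at an imidazole ring. Its nitrogen holds an ethylene chain. The chain passes through an oxygen into a benzene ring. From C10 of that ring I cross to C9. C9 belongs to a pyridine ring fused to a pyrrole ring. C9-C10 is the bond I watch here.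

I lay them side by side. Each moving bond links a pair of aromatic rings. Each has a fused ring on one side and a chain through a heteroatom on the other. In each the step is a biaryl-type turn through the plane. The differences sit at the bond itself. Molecule A turns about a bond from nitrogen to carbon, with an imidazole ring as one partner. Molecule B turns about a bond from carbon to carbon, between a benzene ring and a pyridine ring. The chain goes through sulfur in A and through oxygen in B. OrbMol v2 (a neural network potential) provided the energies and geometries.

I take molecule A first. Of the four atoms beside the axis of molecule A, C3 bears a sulfur substituent, C1 bears a hydrogen, C5 belongs to a fused ring and C6 bears a hydrogen. I picture one ring sweeping past the other. At the saddle point C3 of molecule A faces C6 and C1 faces C5. On the edge where C3 of molecule A faces C6, the closest contact at the transition state is S4···H6 at 2.33 Å. At the saddle point the twist of one ring against the other of molecule A comes to 9°; it is about 85° before the turn and about 70° after the turn. The chain on the imidazole ring is free to move. S4-C3 of molecule A turns as well on the way. Now I turn to the energies. Numbers mean gas-phase electronic energy, counted from the first minimum. I reach a climb of 20.7 kcal/mol to the saddle point for molecule A. One starting conformer of each molecule was followed. The second minimum of molecule A sits 2.7 kcal/mol above the first.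

Molecule B is next. Next to the axis of molecule B, C11 bears a hydrogen, C14 belongs to a fused ring, C15 bears a hydrogen and C13 bears an ether oxygen. Again I picture the sweep. In the flat form of molecule B C14 lines up with C15, and C11 with C13. Where C14 of molecule B passes C15, the nearest approach is H16···H15 at 1.73 Å. The twist about C9-C10 of molecule B is about 55° before the turn, 0° at the saddle point and about 55° after the turn. On the energy scale I read a barrier of 8.6 kcal/mol for molecule B. End minus start of molecule B is 0.0 kcal/mol, too little to call one the lower.

I go back over what stands behind these figures. The potential imitates ωB97M-V/def2-TZVPD. I note how far my search went. Each molecule has one located transition state here, and more may exist. Which climb stands higher? The barrier of molecule A is 12.1 kcal/mol higher than that of molecule B. I look at both drawings again. These are different molecules, so a gap in barrier need not come from the axis alone.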